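`O=[S:2]1(=O)[CH2:7][CH:3]=[C:9](c2ccccc2F)[CH2:5]1`

A: The bonds to name are C7-S2, C5-S2, C7-C3, C9-C5 and C3-C9, in `O=[S:2]1(=O)[CH2:7][CH:3]=[C:9](c2ccccc2F)[CH2:5]1>>O=[S:2]=O.Fc1ccccc1[C:9]([CH:3]=[CH2:7])=[CH2:5]`.

B: Read the left side for me. Which atoms make the ring?

A: The reactant `O=[S:2]1(=O)[CH2:7][CH:3]=[C:9](c2ccccc2F)[CH2:5]1` is a five-membered ring, running S2, C7, C3, C9, C5 and back to S2. S2 carries two oxygens as well. C7 and C5 are both methylene carbons, each bound to S2. C3 and C9 share the ring's double bond. C3 bears one hydrogen, and C9 bears a phenyl ring with fluorine ortho to the point of attachment.

B: And the right side?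

A: Two molecules. `O=[S:2]=O` is sulfur dioxide: S2 leaves with both its oxygens. `[CH2:7]=[CH:3][C:9](=[CH2:5])c1ccccc1F` is the diene, with C7, C3, C9 and C5 in an open chain and the aryl group still on C9.

B: So what breaks, and what does each carbon do in exchange?

A: C7-S2 breaks and C5-S2 breaks, so the ring is gone. C7-C3 rises to a double bond, and C9-C5 rises to a double bond. C3-C9 drops to a single bond.

B: Does any new bond form between atoms that were apart in the reactant?

A: None. Each of the three carbon-carbon bonds of the chain stands in the ring as drawn, and only its order differs.

B: Are the two bonds to sulfur alike?

A: As drawn they differ in their neighbours. C7 is attached to C3, which holds a hydrogen. C5 is attached to C9, which holds the aryl group. So the two halves of the ring are different.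

B: And the aryl ring itself?

A: None of its bonds changes as drawn, and the fluorine stays where it was.

B: Then the question is the saddle point for taking S2 out of that ring. How high is it?

A: No structure was relaxed in a solvent: each number there rests on single points at the gas-phase geometries and is set against the gas phase; energies are electronic, at B3LYP-D3(BJ)/def2-SVP, the barrier counted from the minimum at the reactant end of the path; 0.5 kcal/mol or less counts as about the same.

B: Taking the sulfur dioxide out of this ring costs a barrier of 20.2 kcal/mol in the gas phase.

A: In acetonitrile the conductor-like model raises the barrier by 1.3 kcal/mol and SMD raises it by 1.5 kcal/mol.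

B: In toluene the conductor-like model raises the barrier by 0.8 kcal/mol and SMD raises it by 0.9 kcal/mol.

A: Between the two solvents in the conductor-like model the barrier differs by 0.5 kcal/mol, which counts as about the same.

B: The charges are IAO charges.

A: The labelled atoms are the ring atoms S2, C7, C3, C9 and C5 as drawn: C7-S2 and C5-S2 break, C7-C3 and C9-C5 each rise to a double bond, and C3-C9 drops to a single bond.

B: Signs aside, the labelled atoms bear 0.63 e less charge at the transition state than at the reactant end of the path.

A: In every 100 steps computed alike whose labelled atoms bear over 0.10 e less charge, signs aside, at the transition state, acetonitrile in the conductor-like model lowers the barrier in 31, raises it in 33 and leaves it about the same in 36: this step belongs to the 33 with the higher barrier; in SMD acetonitrile raises this step's barrier. B3LYP-D3(BJ)/def2-SVP puts this step's gas-phase barrier too low: on the same geometries ωB97M-V/def2-TZVP gives 34.0 kcal/mol.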